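`CCC(=O)[C:5]1=[CH:9][O:6][C:3]1(C)C>>CCC(=O)[C:5]([CH:9]=[O:6])=[C:3](C)C`

`C[C:3]1(C)[O:6][CH:9]=[C:5]1c1ccccc1F>>C[C:3](C)=[C:5](c1ccccc1F)[CH:9]=[O:6]`

As drawn, from left to right, either reaction is a four-electron ring opening of a 2H-oxete.

The propanoyl member and the 2-fluorophenyl member differ in one group, the one on C5: in the propanoyl member it is a propanoyl group, bonded through its carbonyl carbon, and in the 2-fluorophenyl member it is a phenyl ring with fluorine on the carbon next to the point of attachment. Each reactant is a four-membered ring of three carbons and one oxygen, with one carbon-carbon double bond. Within the ring, O6 is bonded to C9 and to C3; C9 carries one hydrogen and is double-bonded to C5; C3 carries two methyl groups and is bonded to C5. In both members O6-C3 breaks, and the ring opens. C9-C5 drops to a single bond, C5-C3 rises to a double bond, and O6-C9 rises to a double bond. C9-C5 and C5-C3 both end at C5, the atom that bears the changed group. Each product is an open-chain aldehyde, with C9 and O6 as the aldehyde group on C5 and with the two methyl groups on C3. The changed group stays on C5 in each product.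

The kind of energy and the medium stay the same throughout: electronic energy, in the gas phase; both members' barriers are counted from the reactant at its lowest located minimum; a gap is called only where it is larger than 1.0 kcal/mol; both levels use one set of geometries, optimised at B3LYP-D3(BJ)/def2-SVP.

At B3LYP-D3(BJ)/def2-SVP one finds a barrier of 19.7 kcal/mol for the propanoyl member and of 23.8 kcal/mol for the 2-fluorophenyl member; between the two lies a gap of 4.1 kcal/mol, the propanoyl member being the lower.

For the propanoyl member the barrier at B3LYP-D3(BJ)/def2-TZVP is 18.2 kcal/mol, for the 2-fluorophenyl member it is 22.7 kcal/mol; the gap is 4.5 kcal/mol, and the lower barrier is the propanoyl member's.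

Set against B3LYP-D3(BJ)/def2-SVP, B3LYP-D3(BJ)/def2-TZVP moves the propanoyl member's barrier by -1.5 kcal/mol and the 2-fluorophenyl member's by -1.1 kcal/mol; taken as the 2-fluorophenyl member's barrier less the propanoyl member's, the gap is +4.1 kcal/mol at B3LYP-D3(BJ)/def2-SVP and +4.5 kcal/mol at B3LYP-D3(BJ)/def2-TZVP, a move of 0.4 kcal/mol.

With 368 pairs of 264 reactions of this class counted, by size, the median move is 1.8 kcal/mol for a barrier and 0.3 kcal/mol for a gap, and eight gaps of ten move by 0.6 kcal/mol or less; where the gap is called at B3LYP-D3(BJ)/def2-SVP, in 296 pairs, the order holds at B3LYP-D3(BJ)/def2-TZVP in 291, turns in none and is too close to call in 5; this pair is one of those counted.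

If a further pair of this class is in question, carry the gap over from B3LYP-D3(BJ)/def2-SVP to B3LYP-D3(BJ)/def2-TZVP unchanged and allow 0.6 kcal/mol, which covers eight cases of ten; a single barrier is another matter: its median move, 1.8 kcal/mol, is at least twice the gap's, 0.3 kcal/mol; none of these numbers says how accurate either level is.

With 0.4 kcal/mol, the move of this pair's gap lies within the allowance of 0.6 kcal/mol; the pair's order holds: the propanoyl member has the lower barrier at B3LYP-D3(BJ)/def2-SVP and at B3LYP-D3(BJ)/def2-TZVP.

How often such an estimate holds was counted on some computed cases of the class; for further cases it may hold less often.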